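The forecaster thought first of a paired hydrogen transfer, with one molecule handing two hydrogens to the other in the same step. The drawn structures allow that reading. To fix the names, partner A is `[CH3:3]/[CH:4]=N\C`, which bears H4, C3, C4 and H3, and partner B is `[CH2:9]=[C:2]=N`, which bears C2 and C9. In partner A the carbon C4 carries H4 and is doubly bonded to a nitrogen that bears a methyl group, and the neighbouring carbon C3 carries H3. In partner B the carbon C2 sits between a nitrogen and the methylene carbon C9, with a double bond drawn to each. C4-H4 breaks and C3-H3 breaks. C2-H4 forms and C9-H3 forms. The atoms C4, H4, C2, C9, H3 and C3 make up a ring of six atoms at the transition state.

The forecaster reasoned that the two sides of the equation hold the same two kinds of molecule, differing only in where the methyl group on nitrogen ends up. It reasoned that the reaction energy should therefore lie close to zero. From that balance the forecaster inferred that the transition state should sit about midway, with the departing hydrogens stretched away from their carbons to a like degree as they approach the new ones. On the two breaking bonds, the forecaster judged the hydrogen on C4 to be the poorer leaving hydrogen, since its carbon is doubly bonded to nitrogen. It thought that the departure of the methyl hydrogen from C3 would be helped by the cumulated double bonds growing in next to it. The forecaster expected C4-H4 to be the more stretched of the two at the transition state. For the barrier, the forecaster argued that such cyclic two-hydrogen transfers are allowed by their orbitals but should demand reorganisation of both molecules. It assumed that the central carbon of partner B would take up a hydrogen readily, and it guessed a value somewhat under the middle of the range it thought usual for this type of step.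

Now to the geometry of the optimised saddle point, starting with the methyl hydrogen. In the calculation the bond starts as C3-H3 at 1.10 Å at the reactant end of the path and is found as C3-H3 at 1.42 Å at the transition state. For this length, the forecast of 1.36 Å for C3-H3 came out 0.06 Å too short, which counts as a hit. The other departing hydrogen begins with C4-H4 at 1.10 Å at the reactant end of the path, and the saddle point has C4-H4 at 1.33 Å at the transition state. The forecast of 1.40 Å for C4-H4 came out 0.07 Å too long, which counts as a hit. Set side by side, C4-H4 at the transition state, 1.33 Å, is shorter than C3-H3, 1.42 Å. The forecast that C4-H4 would be the more stretched of the two does not hold. On the receiving side, C9-H3 at the transition state, 1.38 Å, and C2-H4, 1.37 Å, are about the same.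

How far has each bond come along? A note on terms: by bond order is meant the Wiberg bond order in the IAO basis, by charge the IAO charge, at B3LYP-D3(BJ)/def2-SVP. For the two hydrogens leaving partner A, C3-H3 has covered 52% of the way to its product bond order at the transition state, and C4-H4 has covered 48% of the way to its product bond order. For the two arriving on partner B, C9-H3 has covered 52% of the way to its product bond order, and C2-H4 has covered 48% of the way to its product bond order. Over the whole set, on average the four forming and breaking bonds stand at 50% of their change in bond order. As to where the saddle point lies on the path, the blind forecast that the transition state would be central holds: the transition state is central.

That leaves the energies, and a word on conventions comes with them: the level is M06-2X/def2-TZVP//B3LYP-D3(BJ)/def2-SVP in the gas phase and the energies are given in electronic energy, unless something else is named; a barrier is counted from the complex of the two partners. Between the two ends the calculation finds a reaction energy in electronic energy between the minima at the two ends of the path at M06-2X/def2-TZVP//B3LYP-D3(BJ)/def2-SVP in the gas phase that comes to -2.1 kcal/mol. What it costs to bend the two molecules into shape is also available: the 53.0 kcal/mol of electronic energy to distort partner A, the 28.3 kcal/mol of electronic energy to distort partner B and the electronic interaction energy of -23.6 kcal/mol between them add up to the barrier of 57.7 kcal/mol in electronic energy above the separated molecules at B3LYP-D3(BJ)/def2-SVP in the gas phase. The climb itself comes out as a 69.4 kcal/mol barrier in electronic energy above the complex of the two partners at M06-2X/def2-TZVP//B3LYP-D3(BJ)/def2-SVP in the gas phase. Against that figure, the blind forecast of 31.0 kcal/mol for the barrier in electronic energy above the complex of the two partners at M06-2X/def2-TZVP//B3LYP-D3(BJ)/def2-SVP in the gas phase came out 38.4 kcal/mol too low.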